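`CO/[CH:6]=[CH:2]/[CH:1]=[CH2:8].C[N:3]=[O:7]>>CO[C@@H:6]1[CH:2]=[CH:1][CH2:8][O:7][N:3]1C`

`[CH2:6]=[CH:2][CH:1]=[CH2:8].C[N:3]=[O:7]>>C[N:3]1[CH2:6][CH:2]=[CH:1][CH2:8][O:7]1`

Taken from left to right as drawn, the one reaction is a hetero-Diels-Alder reaction of a diene with a heterodienophile and so is the other.

In both reactions the left-hand side holds the same nitroso partner, `C[N:3]=[O:7]`, with a methyl group on N3, and a four-carbon diene chain running C6, C2, C1, C8. In the methoxy member that chain is `[CH2:8]=[CH:1]/[CH:2]=[CH:6]/OC`, in the hydrogen member `[CH2:6]=[CH:2][CH:1]=[CH2:8]`. The right-hand side of each is one six-membered ring made of C6, C2, C1, C8, O7 and N3: `CO[C@@H:6]1[CH:2]=[CH:1][CH2:8][O:7][N:3]1C` for the methoxy member, `C[N:3]1[CH2:6][CH:2]=[CH:1][CH2:8][O:7]1` for the hydrogen member. Two bonds form, C6-N3 and C8-O7. C6-C2 drops to a single bond, C1-C8 drops to a single bond, N3-O7 drops to a single bond, and C2-C1 rises to a double bond. The one group that changes stands on C6: a methoxy group in the methoxy member, a hydrogen atom in the hydrogen member. On both sides of each reaction it sits directly on C6, an atom whose bonds change.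

Two reaction energies within 1.0 kcal/mol of each other are too close to call; otherwise the more negative one is named as the lower; a reaction energy is, for both members, the difference between the separate, relaxed molecules of the two sides, left-hand side subtracted from right-hand side; at neither level is a structure relaxed again: reactants and products stand as optimised at B3LYP-D3(BJ)/def2-SVP; the reaction energies compared are electronic ones, for the gas phase.

At B3LYP-D3(BJ)/def2-SVP, -31.4 kcal/mol is computed as the reaction energy of the methoxy member, -36.1 kcal/mol as that of the hydrogen member, so that the hydrogen member lies 4.7 kcal/mol lower.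

The methoxy member has a reaction energy of -24.3 kcal/mol at B3LYP-D3(BJ)/def2-TZVP, the hydrogen member one of -28.9 kcal/mol; the difference comes to 4.6 kcal/mol, and the lower value belongs to the hydrogen member.

Subtracting the methoxy member's reaction energy from the hydrogen member's gives the energy of a formal exchange: the hydrogen member's reaction forwards, the methoxy member's backwards.

Putting B3LYP-D3(BJ)/def2-TZVP in place of B3LYP-D3(BJ)/def2-SVP shifts the methoxy member's reaction energy by +7.1 kcal/mol and the hydrogen member's by +7.2 kcal/mol; the difference reads -4.7 kcal/mol at B3LYP-D3(BJ)/def2-SVP and -4.6 kcal/mol at B3LYP-D3(BJ)/def2-TZVP and so changes by 0.1 kcal/mol.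

Within the class (527 counted pairs from 530 reactions), 0.4 kcal/mol is the median size of a difference's change, 6.7 kcal/mol that of a reaction energy's shift; in eight pairs out of ten the change is 1.0 kcal/mol or less; 381 pairs can be ranked at B3LYP-D3(BJ)/def2-SVP, and at B3LYP-D3(BJ)/def2-TZVP the ranking is unchanged in 360, reversed in 2 and lost, as too close, in 19; this pair was itself counted.

Looking ahead to the next pair of this class, carry the difference at B3LYP-D3(BJ)/def2-SVP over unchanged; eight times out of ten the difference at B3LYP-D3(BJ)/def2-TZVP lies within 1.0 kcal/mol of that; the lower member stays the lower in 360 of 381 pairs that can be ranked; one reaction energy alone shifts by 6.7 kcal/mol in the median, at least double the 0.4 kcal/mol of a difference; agreement between the two settings is counted; the accuracy of either level is a separate matter.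

Held against that rule, this pair's difference changes by 0.1 kcal/mol, within the rule's 1.0 kcal/mol; the ranking is the same both times: the hydrogen member lies lower at B3LYP-D3(BJ)/def2-SVP and at B3LYP-D3(BJ)/def2-TZVP.

How often such an estimate holds was counted on some computed cases of the class; for further cases it may hold less often.

B3LYP-D3(BJ)/def2-TZVP puts the reaction energies too high: on the same geometries ωB97M-V/def2-TZVP gives -31.9 kcal/mol for the methoxy member and -35.2 kcal/mol for the hydrogen member.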